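Both reactants carry their substituents right at the atoms that must react. In `C[C:8]1=[N+:4]([O-:6])CCC1`, C8 bears a methyl group, belongs to a five-membered ring and is doubly bonded to N4, which has a formal positive charge and carries O6 with a formal negative charge. C8 and O6 are the ends of the dipole, with N4 as its middle atom. In `C[C:5]([N+](=O)[O-])=[CH2:1]`, C5 bears a methyl group and a nitro group, and its double bond leads to C1, a bare methylene end.

The two ends of the dipole can meet the two ends of the alkene in two ways. One pairing, `C[C:8]1=[N+:4]([O-:6])CCC1.C[C:5]([N+](=O)[O-])=[CH2:1]>>C[C@:8]12CCC[N:4]1[O:6][CH2:1][C@:5]2(C)[N+](=O)[O-]`, forms C8-C5 and O6-C1. The other, `C[C:8]1=[N+:4]([O-:6])CCC1.C[C:5]([N+](=O)[O-])=[CH2:1]>>C[C@:8]12CCC[N:4]1[O:6][C@@:5](C)([N+](=O)[O-])[CH2:1]2`, forms C8-C1 and O6-C5. In each, C8-N4 drops to a single bond and C5-C1 drops to a single bond. Each pairing also comes with two shapes of the transition state, exo and endo, named by the nitro group as reference. The names of the four paths say where the substituted carbon C5 is bonded, at carbon C8 or at oxygen O6. The exo substituted carbon at carbon path leads to `C[C@:8]12CCC[N:4]1[O:6][CH2:1][C@:5]2(C)[N+](=O)[O-]`, the endo substituted carbon at carbon path to `C[C@@:8]12CCC[N:4]1[O:6][CH2:1][C@:5]2(C)[N+](=O)[O-]`, the endo substituted carbon at oxygen path to `C[C@:8]12CCC[N:4]1[O:6][C@@:5](C)([N+](=O)[O-])[CH2:1]2` and the exo substituted carbon at oxygen path to `C[C@:8]12CCC[N:4]1[O:6][C@:5](C)([N+](=O)[O-])[CH2:1]2`. Where C5 meets C8, the product has two neighbouring carbons that carry no hydrogen. Where C5 meets O6, C8 is bonded to the methylene C1.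

The forecaster reasoned that the nitro group would draw density away from C1. It expected that O6 would then seek C1, which would pair C8 with C5. It argued that the forming C8-C5 bond would be sensitive to the substituents on its two carbons. It thought that joining C8 to C1 would avoid this. It reasoned that the lone pairs of the ring oxygen should also stabilise a C5 bonded to O6. The forecaster judged that these factors would outweigh the pull of the nitro group, and it expected that the paths with C5 at oxygen would have the lower barriers. The forecaster reasoned that repulsion from the nitro group would outweigh any orbital overlap it might gain, and it expected that exo would lie below endo in each pairing, by a margin smaller than the gap between the pairings.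

Unless something else is named, an energy here is an electronic energy at ωB97M-V/def2-TZVP on geometries from B3LYP-D3(BJ)/def2-SVP in the gas phase and a barrier is counted from the separated molecules. The blind forecast that the barriers would rise in the order the exo substituted carbon at oxygen path, the endo substituted carbon at oxygen path, the exo substituted carbon at carbon path and the endo substituted carbon at carbon path does not hold: in rising order of the barrier in electronic energy above the separated molecules at ωB97M-V/def2-TZVP//B3LYP-D3(BJ)/def2-SVP in the gas phase: the endo substituted carbon at carbon path, 3.2 kcal/mol; the endo substituted carbon at oxygen path, 7.2 kcal/mol, and the exo substituted carbon at carbon path, 7.3 kcal/mol, about the same; the exo substituted carbon at oxygen path, 10.7 kcal/mol.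

The four paths span a range of 7.5 kcal/mol between the lowest and the highest value of the barrier in electronic energy above the separated molecules at ωB97M-V/def2-TZVP//B3LYP-D3(BJ)/def2-SVP in the gas phase in the series. Within the pairing of C5 with C8, the barrier in electronic energy above the separated molecules at ωB97M-V/def2-TZVP//B3LYP-D3(BJ)/def2-SVP in the gas phase of the endo substituted carbon at carbon path lies 4.1 kcal/mol below that of the exo substituted carbon at carbon path. Across the two endo paths, the barrier in electronic energy above the separated molecules at ωB97M-V/def2-TZVP//B3LYP-D3(BJ)/def2-SVP in the gas phase of the endo substituted carbon at carbon path lies 4.0 kcal/mol below that of the endo substituted carbon at oxygen path. The endo substituted carbon at carbon path is favoured over the endo substituted carbon at oxygen path, of the paths computed.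

Now the transition states, where by bond order is meant the Wiberg bond order in the IAO basis, at B3LYP-D3(BJ)/def2-SVP. The optimised structures begin with 2.49 Å for C8-C5 and 1.71 Å for O6-C1 at the transition state of the exo substituted carbon at carbon path; O6-C1 is further along than C8-C5 at the transition state of the exo substituted carbon at carbon path. On average the two forming bonds stand at 45% of their change in bond order at the transition state of the exo substituted carbon at carbon path, and the transition state of the exo substituted carbon at carbon path is central. Next comes 2.01 Å for C8-C1 and 2.21 Å for O6-C5 at the transition state of the endo substituted carbon at oxygen path; at the transition state of the endo substituted carbon at oxygen path, C8-C1 is further along than O6-C5. On average the two forming bonds stand at 39% of their change in bond order at the transition state of the endo substituted carbon at oxygen path, and the transition state of the endo substituted carbon at oxygen path is early. A further structure has 2.04 Å for C8-C1 and 2.16 Å for O6-C5 at the transition state of the exo substituted carbon at oxygen path; at the transition state of the exo substituted carbon at oxygen path, C8-C1 is further along than O6-C5. On average the two forming bonds stand at 40% of their change in bond order at the transition state of the exo substituted carbon at oxygen path, and the transition state of the exo substituted carbon at oxygen path is early. The remaining structure shows 2.52 Å for C8-C5 and 1.65 Å for O6-C1 at the transition state of the endo substituted carbon at carbon path; at the transition state of the endo substituted carbon at carbon path, C8-C5 is less advanced than O6-C1. On average the two forming bonds stand at 46% of their change in bond order at the transition state of the endo substituted carbon at carbon path, and the transition state of the endo substituted carbon at carbon path is central. Side by side, in rising order of the synchronicity at the transition state: the endo substituted carbon at carbon path, 0.49; the exo substituted carbon at carbon path, 0.59; the endo substituted carbon at oxygen path, 0.69; the exo substituted carbon at oxygen path, 0.75.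

Turning to the products, in rising order of the reaction energy in electronic energy between the separate, relaxed molecules of the two sides at ωB97M-V/def2-TZVP//B3LYP-D3(BJ)/def2-SVP in the gas phase: the exo substituted carbon at oxygen path, -35.2 kcal/mol, and the endo substituted carbon at oxygen path, -34.5 kcal/mol, about the same; the endo substituted carbon at carbon path, -27.5 kcal/mol, and the exo substituted carbon at carbon path, -27.0 kcal/mol, about the same. Does the reaction energy go along with the barrier here? Among the four paths, in every pair that differs in both, the lower barrier in electronic energy above the separated molecules at ωB97M-V/def2-TZVP//B3LYP-D3(BJ)/def2-SVP in the gas phase goes with the higher reaction energy between the separate, relaxed molecules of the two sides; in two further pairs the barrier differs though the reaction energy does not.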